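I start with what the forecaster had in front of it. It had the structures, the bonds that change, the level, the medium and the question. It had no number from the calculation. I take the same seat and read the drawing.

The step as drawn: `C[Se@:7](=[O:1])[C:3](C)(C)[CH2:9]c1c(F)c(F)c(F)c(F)c1F>>C[Se:7][OH:1].C[C:3](C)=[CH:9]c1c(F)c(F)c(F)c(F)c1F`.

As drawn, from left to right, this step is a selenoxide syn elimination.

I go through the atoms one at a time. Se7 carries a methyl group and the oxygen O1, and it is bonded to C3. C3 carries two methyl groups. C9 is bonded to C3, and it bears the pentafluorophenyl ring and H9. The drawing commits me to three changes in single bonds: H9-O1 forms, H9-C9 breaks and C3-Se7 breaks. C9-C3 rises to a double bond, and Se7-O1 drops to a single bond. The two fragments that leave are `C[Se]O` and `CC(C)=Cc1c(F)c(F)c(F)c(F)c1F`.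

Now the forecast. The forecaster pictured O1 taking H9 from C9 while the bond from C3 to selenium broke. It judged that the hydrogen would be only partly moved at the saddle. The carbon-selenium bond should be only moderately stretched there. The transition state should therefore be central. The forecaster then guessed a length at the saddle for each of the two breaking bonds.

Next came the height. The forecaster reasoned that the substituents should help. It expected the two methyl groups on C3 to push the selenium group off. The forecaster thought the fluorinated ring should acidify H9 and stabilize the partial negative charge developing at C9. It expected the developing double bond to gain from conjugation with the ring. The forecaster concluded that all of this should lower the barrier. It guessed one value for that barrier.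

I commit to that and open the calculation. It locates a saddle point with a single imaginary frequency of 919i cm-1. I take the breaking bonds one by one.

The hydrogen comes up for inspection now. The calculation starts me with H9-C9 measuring 1.10 Å at the reactant end of the path. Then comes H9-C9 measuring 1.31 Å at the transition state. The forecast of 1.35 Å for H9-C9 proved 0.04 Å too long, which counts as a hit.

Selenium is my next stop. The optimised reactant has C3-Se7 measuring 2.05 Å at the reactant end of the path. Then comes C3-Se7 measuring 2.50 Å at the transition state. The forecast of 2.40 Å for C3-Se7 proved 0.10 Å too short, which counts as a hit.

What about the bond that forms at O1? The saddle point has H9-O1 measuring 1.31 Å. The path closes with H9-O1 measuring 0.97 Å at the product end of the path.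

One angle tells me how the atoms line up across the carbon pair. The structure has an angle H9-C9-C3-Se7 of -7° at the transition state.

Lengths alone leave me short of a measure of progress, so I need bond orders and charges. The bond orders are of Wiberg's kind, in the IAO basis and the charges are IAO charges, at B3LYP-D3(BJ)/def2-SVP.

I read the hydrogen's two bonds at the saddle. They carry a bond order of 0.51 for H9-C9 at the transition state and a bond order of 0.38 for H9-O1. The heavy atoms come next. Here I find a bond order of 0.46 for C3-Se7 and a bond order of 1.22 for C9-C3.

I pair up the two breaking bonds. The bond order of H9-C9 at the transition state, 0.51, and that of C3-Se7, 0.46, are about the same.

How far has each bond come? I begin with the hydrogen. H9-C9 stands at 47% of its change in bond order at the transition state. H9-O1 stands at 46% of its change in bond order. H9-C9 and H9-O1 are about equally far along at the transition state. Selenium is the remaining case. C3-Se7 stands at 42% of its change in bond order at the transition state. The three forming and breaking bonds have made 45% of their change in bond order on average. The blind forecast that the transition state would be central holds: the saddle point is central.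

What moves in the imaginary mode? Of the stretching of the three forming and breaking bonds in the imaginary mode, H9-O1 makes up 53%. Of the stretching of the three forming and breaking bonds in the imaginary mode, H9-C9 makes up 46%. Of the stretching of the three forming and breaking bonds in the imaginary mode, C3-Se7 makes up 0%.

Now the charges, each atom beside itself. Selenium pairs Se7 with a charge of 1.05 e at the reactant end of the path with Se7 with a charge of 0.72 e at the transition state. The oxygen pairs O1 with a charge of -0.88 e at the reactant end of the path with O1 with a charge of -0.72 e at the transition state. The migrating atom pairs H9 with a charge of 0.16 e at the reactant end of the path with H9 with a charge of 0.23 e at the transition state.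

Only the energies remain. What follows is electronic energy at ωB97M-V/def2-TZVP on geometries from B3LYP-D3(BJ)/def2-SVP in the gas phase, with each barrier counted from the minimum at the reactant end of the path, wherever nothing else is named.

I take the ends of the path to begin with. The step has a reaction energy of -6.1 kcal/mol at ωB97M-V/def2-TZVP//B3LYP-D3(BJ)/def2-SVP in the gas phase, in electronic energy, between the minima at the two ends of the path.

Then I look at the medium. At B3LYP-D3(BJ)/def2-SVP, in electronic energy, the SMD (solvation model based on density) continuum model of acetonitrile in place of the gas phase raises the barrier, counted from the reactant at its lowest located minimum, by 1.6 kcal/mol. At B3LYP-D3(BJ)/def2-SVP, in electronic energy, the SMD (solvation model based on density) continuum model of toluene in place of the gas phase moves the barrier, counted from the reactant at its lowest located minimum, by 0.5 kcal/mol: the two values count as about the same.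

Last comes the climb itself. Level after level on the same structures (the saddle point and the minima on both sides, from B3LYP-D3(BJ)/def2-SVP), the barrier in electronic energy above the minimum at the reactant end of the path in the gas phase reads 15.0 kcal/mol at B3LYP-D3(BJ)/def2-SVP, 16.8 kcal/mol at B3LYP/6-31G(d), 18.0 kcal/mol at B3LYP-D3(BJ)/6-31G(d), 16.5 kcal/mol at PBE0-D3(BJ)/def2-SVP and 23.6 kcal/mol at ωB97M-V/def2-TZVP. The blind forecast of 17.0 kcal/mol for the barrier in electronic energy above the minimum at the reactant end of the path at ωB97M-V/def2-TZVP//B3LYP-D3(BJ)/def2-SVP in the gas phase proved 6.6 kcal/mol too low.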